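Which bonds are made and which change in the step `Clc1ccccc1[C:1]#[N+:3][O-:9].COC(=O)[C:7]#[C:4]C(F)(F)F>>COC(=O)[c:7]1[c:1](-c2ccccc2Cl)[n:3][o:9][c:4]1C(F)(F)F`, and what is its barrier in two kinds of calculation, beside the steps of its class?

As drawn, from left to right, this step is a 1,3-dipolar cycloaddition of a nitrile oxide to an alkyne.

The bonds that have to be made are C1-C7 and O9-C4. No bond has to be broken outright: C1-N3 and C7-C4 are each drawn as a triple bond on the left and stand as ring bonds on the right, and N3 and O9 stay bonded to each other.

One reactant, `[O-:9][N+:3]#[C:1]c1ccccc1Cl`, is a nitrile oxide. In it C1 is triply bonded to N3, N3 carries the formal positive charge, and O9, attached to N3, carries the formal negative charge. C1 also bears a benzene ring with a chlorine atom on the ring carbon next to the point of attachment, an ortho-chlorophenyl group.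

The other reactant, `COC(=O)[C:7]#[C:4]C(F)(F)F`, is an alkyne with two different ends and no hydrogen on either. C7 bears a methyl ester group, attached through its carbonyl carbon, and C4 bears a trifluoromethyl group.

The labels fix the pairing of the ends as drawn: C1, the carbon end of the nitrile oxide, joins C7, the carbon with the ester group, and O9, its oxygen end, joins C4, the carbon with the trifluoromethyl group.

The product, `COC(=O)[c:7]1[c:1](-c2ccccc2Cl)[n:3][o:9][c:4]1C(F)(F)F`, is an isoxazole, with a new five-membered ring of C1, N3, O9, C4 and C7. In it C1 bears the ortho-chlorophenyl group, C7 the ester group and C4 the trifluoromethyl group, and neither formal charge remains.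

Gas phase, electronic energies, barriers from the separated molecules; the geometries come from B3LYP-D3(BJ)/def2-SVP.

+3.5 kcal/mol: by so much this step's barrier moves from B3LYP-D3(BJ)/def2-SVP, 3.6 kcal/mol, to B3LYP-D3(BJ)/def2-TZVP, 7.1 kcal/mol.

Among the 107 steps of its class computed alike the median move is +2.8 kcal/mol; between +2.2 kcal/mol and +3.7 kcal/mol lie eight of ten: this step lies inside that span.

What to allow for on a next step of this class computed alike: 0.9 kcal/mol around the barrier at B3LYP-D3(BJ)/def2-SVP with the class's median added, as in eight of ten or more of these steps.

Held against this step: the sum, 6.4 kcal/mol, lies 0.7 kcal/mol from the barrier at B3LYP-D3(BJ)/def2-TZVP, 7.1 kcal/mol: inside the allowance.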